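On the left of `COC/[N:1]=[CH:7]/[CH:9]=[CH:8]\[O:5][C:4](C)=O>>COC[N:1](/[CH:7]=[CH:9]\[CH:8]=[O:5])[C:4](C)=O`, an acetyl group sits on the oxygen O5 and a methoxymethyl group sits on the imine nitrogen N1, with the three carbons C7, C9 and C8 as the chain between these two atoms. The step drawn here, read from left to right, is a 1,5-shift of an acyl group from oxygen to nitrogen.

The reactant is an open chain that holds an imine at one end and an enol acetate at the other: N1 is double-bonded to C7, C9 is double-bonded to C8, and C8 bears O5. The product is an isomer of it and also an open chain, an enamide at one end and an aldehyde at the other. Neither side carries a formal charge. On the product side N1-C4 is the new bond, and O5-C4 is gone. C4 is an ester carbonyl carbon in the reactant and an amide carbonyl carbon in the product. N1 starts as an imine nitrogen with two bonded neighbours and ends as an amide nitrogen with three single bonds. O5 starts as the ester oxygen between C8 and C4 and ends as the aldehyde oxygen, bonded to C8 alone. Along the chain, N1-C7 drops to a single bond, C7-C9 rises to a double bond, C9-C8 drops to a single bond, and C8-O5 rises to a double bond.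

The two reaction energies told here are taken between the reactant and the product, each at its lowest located minimum, as the product side's energy less the reactant side's; geometries, harmonic frequencies and energies are all computed at B3LYP-D3(BJ)/def2-SVP in the gas phase; in this class one molecule becomes another; 298.15 K, every species an ideal gas at 1 atm. For this step the calculation gives a reaction energy of -7.5 kcal/mol in electronic energy and of -5.5 kcal/mol in free energy: its correction is +2.0 kcal/mol. The number of molecules stays the same, so translation and nearly all rotation carry over: the entropy term alone comes to +1.5 kcal/mol; zero-point energy and thermal enthalpy make up the other +0.5 kcal/mol of the correction. Leaving the class aside and counting all 14,077 computed steps in which one molecule becomes another, none larger than 26 non-hydrogen atoms, the corrections centre on a median of 0.0 kcal/mol, with four in five between -1.7 kcal/mol and +2.8 kcal/mol; where no class is known, nothing is added to the electronic reaction energy; keep a margin of 2.8 kcal/mol. Counting this class alone, 156 steps give a median correction of +1.4 kcal/mol, four in five between +0.5 kcal/mol and +2.4 kcal/mol; the step told here stands inside that range. On a further step of the class the estimate of the reaction energy in free energy is its electronic reaction energy plus 1.4 kcal/mol, give or take 1.0 kcal/mol, as far as that range reaches from the median; what the margin covers is the correction's spread, not the error of a reaction energy. Here the rule by the count of molecules leaves -7.5 kcal/mol as it stands, and the calculation gives -5.5 kcal/mol: a gap of 2.0 kcal/mol, inside that rule's margin of 2.8 kcal/mol. With the class's median instead, -7.5 kcal/mol plus 1.4 kcal/mol makes -6.1 kcal/mol, 0.6 kcal/mol away from the computed -5.5 kcal/mol, inside the class's margin of 1.0 kcal/mol; of the two the class's rule lands nearer.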